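In `C[N:7]1C[C@H:3]1[CH:9]=[O:4]` the reacting atoms sit close to one another. N7 is a ring nitrogen that carries a methyl group, and it is bonded to C3 within a ring of three atoms. C3 carries the aldehyde group: C9 is its carbon, O4 its oxygen, H9 its hydrogen.

What has to happen to reach `[O+:4]#[C-:9]` and `C[NH+:7]1C[CH-:3]1`? The whole reaction is `C[N:7]1C[C@H:3]1[CH:9]=[O:4]>>[O+:4]#[C-:9].C[NH+:7]1C[CH-:3]1`. The bond C3-C9 breaks, and this frees the aldehyde carbon from the ring. The bond C9-H9 breaks as well. The hydrogen goes to the ring nitrogen, where N7-H9 forms. As drawn, N7 then bears a positive formal charge and C3 a negative one, while the small ring itself stays closed. The other fragment keeps only C9 and O4.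

Which atoms take part at the saddle point? They are N7, C3, C9 and H9, and at the saddle point the reacting atoms form a ring of four atoms. The saddle point and the minima on both sides of it were optimised at B3LYP-D3(BJ)/def2-SVP; each of the other levels is a single point on those geometries.

How high is the climb, and how does the number move when the level changes? A convention comes before any figure: energies are given in electronic energy at B3LYP-D3(BJ)/def2-SVP in the gas phase, unless something else is named, and a barrier is counted from the minimum at the reactant end of the path.

What do the four levels give for the barrier? According to the calculation, on the geometries optimised at B3LYP-D3(BJ)/def2-SVP, the saddle point's and those of the minima on both sides, the barrier in electronic energy above the minimum at the reactant end of the path in the gas phase comes to 59.8 kcal/mol at B3LYP/def2-SVP, 60.0 kcal/mol at M06-2X/def2-TZVP, 59.5 kcal/mol at ωB97M-V/def2-TZVP and 59.4 kcal/mol at B3LYP-D3(BJ)/def2-SVP.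

What do the same levels give for the energy of the products against the reactant? The calculation gives a reaction energy of 54.4 kcal/mol in electronic energy between the minima at the two ends of the path at B3LYP/def2-SVP//B3LYP-D3(BJ)/def2-SVP in the gas phase. Next it gives a reaction energy of 53.8 kcal/mol in electronic energy between the minima at the two ends of the path at B3LYP-D3(BJ)/def2-SVP in the gas phase. Then it yields a reaction energy of 50.6 kcal/mol in electronic energy between the minima at the two ends of the path at M06-2X/def2-TZVP//B3LYP-D3(BJ)/def2-SVP in the gas phase. Finally it yields a reaction energy of 49.7 kcal/mol in electronic energy between the minima at the two ends of the path at ωB97M-V/def2-TZVP//B3LYP-D3(BJ)/def2-SVP in the gas phase.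

What does the dispersion term do to the barrier? In the calculation, at B3LYP-D3(BJ)/def2-SVP, in electronic energy, the D3(BJ) dispersion term moves the barrier, counted from the minimum at the reactant end of the path, by 0.4 kcal/mol, which counts as about the same.

How does the barrier shift against the geometry's own level? According to the calculation, going from B3LYP-D3(BJ)/def2-SVP to M06-2X/def2-TZVP//B3LYP-D3(BJ)/def2-SVP, in electronic energy in the gas phase, moves the barrier, counted from the minimum at the reactant end of the path, by 0.6 kcal/mol, which counts as about the same. Likewise, going from B3LYP-D3(BJ)/def2-SVP to ωB97M-V/def2-TZVP//B3LYP-D3(BJ)/def2-SVP, in electronic energy in the gas phase, moves the barrier, counted from the minimum at the reactant end of the path, by 0.1 kcal/mol, which counts as about the same.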